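A: Here are the structures: `C[C@@H:3]([F:2])[CH2:7][SiH3:5]>>C[CH:3]=[CH2:7].[F:2][SiH3:5]`. The forecaster reasoned that the fluorine on C3 and the silyl group on C7 would leave in one event.

B: Which atoms carry what, as drawn?

A: C3 bears the fluorine and a methyl group, and C7 bears the silyl group. Si5-F2 forms, Si5-C7 breaks, C3-F2 breaks, and C7-C3 rises to a double bond. The step drawn here, read from left to right, is a four-centre beta-elimination of a 2-substituted ethylsilane.

B: What route did the forecaster allow for?

A: The forecaster reasoned that with no base or second molecule the only sensible route would be a cyclic one through C3, F2, Si5 and C7. The forecaster pictured the fluorine bridging carbon and silicon. Silicon would become partly five-coordinate as it accepted the fluorine while still holding C7.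

B: And the energy?

A: The forecaster argued that the silicon-fluorine bond would be much stronger than the carbon-fluorine bond and that this would outweigh trading the silicon-carbon bond for the weaker carbon-carbon pi bond. The forecaster reasoned that the cyclic route and the stretching of a carbon-fluorine bond should keep a barrier in place. That barrier should still lie beneath what a stepwise ionic path would need.

B: What shape of transition state would go with that?

A: The silicon-carbon bond should be stretched beyond its normal length and not yet broken. The forming silicon-fluorine bond should still be longer than in the product. The forecaster concluded that the bond changes would stand about midway, which would make the transition state central.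

B: Now the calculation. How high is the climb?

A: What follows is electronic energy with zero-point energy at ωB97M-V/def2-TZVP on geometries from B3LYP-D3(BJ)/def2-SVP in the gas phase wherever nothing else is named, with each barrier counted from the reactant at its lowest located minimum. Across the whole step the calculation gives a -14.3 kcal/mol reaction energy in electronic energy with zero-point energy between the separate, relaxed molecules of the two sides at ωB97M-V/def2-TZVP//B3LYP-D3(BJ)/def2-SVP in the gas phase. For the climb it gives a barrier in electronic energy with zero-point energy above the reactant at its lowest located minimum at ωB97M-V/def2-TZVP//B3LYP-D3(BJ)/def2-SVP in the gas phase that comes to 29.3 kcal/mol. The blind forecast of 35.0 kcal/mol for the barrier in electronic energy with zero-point energy above the reactant at its lowest located minimum at ωB97M-V/def2-TZVP//B3LYP-D3(BJ)/def2-SVP in the gas phase lies 5.7 kcal/mol over the calculated value.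

B: What does the top of that climb look like?

A: The optimised structure has a single imaginary frequency of 475i cm-1, and the path has a single stage. The bond to C7 comes first: the path opens with Si5-C7 measuring 1.90 Å at the reactant end of the path and reaches Si5-C7 measuring 2.11 Å at the transition state. The forecast of 2.25 Å for Si5-C7 is 0.14 Å longer than the calculated value and counts as a hit.

B: And the bond to fluorine on the silicon side?

A: The computed path ends with Si5-F2 measuring 1.63 Å at the product end of the path, against Si5-F2 measuring 1.86 Å at the transition state. The forecast of 1.95 Å for Si5-F2 is 0.09 Å longer than the calculated value and counts as a hit.

B: What about the bond that fluorine leaves?

A: The computed path has C3-F2 measuring 1.40 Å at the reactant end of the path, then C3-F2 measuring 1.92 Å at the transition state. Of the stretching of the three forming and breaking bonds in the imaginary mode, C3-F2 makes up 60%.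

B: Where do the charges on silicon and fluorine go?

A: By bond order is meant the Wiberg bond order in the IAO basis, by charge the IAO charge, at B3LYP-D3(BJ)/def2-SVP. The calculation has a charge of 0.63 e on Si5 at the reactant end of the path, then a charge of 0.79 e on Si5 at the transition state. For fluorine it has a charge of -0.34 e on F2 at the reactant end of the path, then a charge of -0.52 e on F2 at the transition state.

B: How far have the bonds come at that point?

A: Si5-F2 has covered 51% of the way to its product bond order, Si5-C7 has covered 42% of the way to its product bond order, and C3-F2 has covered 65% of the way to its product bond order. At the transition state, Si5-C7 is less advanced than C3-F2, and the bond order of Si5-C7 at the transition state, 0.54, is larger than that of C3-F2, 0.30.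

B: Does the carbon-carbon bond show anything?

A: The computed structure has a bond order of 1.34 for C7-C3 at the transition state.

B: And the step as a whole?

A: On average the three forming and breaking bonds stand at 53% of their change in bond order, with a synchronicity of 0.88 at the transition state. The blind forecast that the transition state would be central holds: this is a central transition state.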